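Both paths start from the same two molecules, `C[C:5](=[O:7])[C:8](C(F)(F)F)=[C:2]=[O:4]` and `C[C:6]#[CH:9]`. In the ketene, C5 carries a methyl group and the carbonyl oxygen O7, C8 carries the trifluoromethyl group, and C2 is the ketene carbon, double-bonded to C8 and to O4. In the alkyne, C6 carries the methyl group and C9 is the terminal carbon with its hydrogen. The chain O7, C5, C8, C2 stays connected on both paths, and each of its two ends takes a new bond to one alkyne carbon. O7 stays on C5 and becomes the ring oxygen, while O4 stays on C2 as a carbonyl oxygen. Each drawn product is a six-membered ring.

The fork is simply which alkyne carbon goes to which end of the chain. The substituted carbon at ketene carbon path is `C[C:5](=[O:7])[C:8](C(F)(F)F)=[C:2]=[O:4].C[C:6]#[CH:9]>>C[c:5]1[o:7][cH:9][c:6](C)[c:2](=[O:4])[c:8]1C(F)(F)F`. Here C2-C6 forms and O7-C9 forms, and the product is `C[c:5]1[o:7][cH:9][c:6](C)[c:2](=[O:4])[c:8]1C(F)(F)F`, with the methyl-bearing ring carbon bonded to C2. The substituted carbon at acyl oxygen path is `C[C:5](=[O:7])[C:8](C(F)(F)F)=[C:2]=[O:4].C[C:6]#[CH:9]>>C[c:5]1[o:7][c:6](C)[cH:9][c:2](=[O:4])[c:8]1C(F)(F)F`. Here C2-C9 forms and O7-C6 forms, and the product is `C[c:6]1[cH:9][c:2](=[O:4])[c:8](C(F)(F)F)[c:5](C)[o:7]1`, with the methyl-bearing ring carbon bonded to O7.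

Questions to keep open: how high is each barrier? Where on its path does each transition state stand? Of the two new bonds, which has come further in each case, and how is charge spread over O7 and the alkyne carbons?

Conventions for progress and charge: bond orders are Wiberg bond orders in the IAO basis and charges are IAO charges, at B3LYP-D3(BJ)/def2-SVP. Position comes next, and here the transition state is early in both paths. Set side by side, the two paths are about the same in the mean share of their change in bond order that the two forming bonds have made and the charge on C2, all at the transition state.

Now the heights. For everything on energy, barriers are counted from the separated molecules; unless something else is named they are given in electronic energy, in the gas phase, at ωB97M-V/def2-TZVP//B3LYP-D3(BJ)/def2-SVP. In the calculation, from the substituted carbon at ketene carbon path to the substituted carbon at acyl oxygen path the barrier in electronic energy above the separated molecules at ωB97M-V/def2-TZVP//B3LYP-D3(BJ)/def2-SVP in the gas phase goes down by 4.7 kcal/mol, from 23.8 kcal/mol to 19.1 kcal/mol. With both barriers in hand, the substituted carbon at acyl oxygen path is favoured over the substituted carbon at ketene carbon path, of the paths computed.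

What, then, differs between the two transition states? Start with O7, the atom that bonds to C9 on one path and to C6 on the other. The charge on O7 at the transition state of the substituted carbon at acyl oxygen path, -0.46 e, is more negative than that at the transition state of the substituted carbon at ketene carbon path, -0.43 e.

On to the alkyne carbons, each caught partway between its two partners. One optimised structure has C9 with a charge of -0.06 e at the transition state of the substituted carbon at ketene carbon path and C6 with a charge of -0.06 e. The other has C6 with a charge of 0.15 e at the transition state of the substituted carbon at acyl oxygen path and C9 with a charge of -0.25 e.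

Which new bond has come further at each saddle point? C2-C6 is further along than O7-C9 at the transition state of the substituted carbon at ketene carbon path, and at the transition state of the substituted carbon at acyl oxygen path, C2-C9 is further along than O7-C6. And how evenly are the two bonds being made? The synchronicity at the transition state of the substituted carbon at ketene carbon path, 0.69, is larger than that at the transition state of the substituted carbon at acyl oxygen path, 0.42.

Now the two products: the reaction energy in electronic energy between the separate, relaxed molecules of the two sides at ωB97M-V/def2-TZVP//B3LYP-D3(BJ)/def2-SVP in the gas phase on the substituted carbon at ketene carbon path, -55.1 kcal/mol, is higher than that on the substituted carbon at acyl oxygen path, -57.1 kcal/mol.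

Back to the barriers once more, for comparison with the numbers above: the barrier in electronic energy above the separated molecules at B3LYP-D3(BJ)/def2-SVP in the gas phase on the substituted carbon at ketene carbon path, 16.4 kcal/mol, is higher than that on the substituted carbon at acyl oxygen path, 12.0 kcal/mol.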